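Question: for the addition of `[O-:2][N+:1]#[C:6]Cl` to `COC(=O)[C:7]#[C:3]C(F)(F)F`, how high is the barrier, how long are the two new bonds at the saddle point, and where on the path does that saddle point lie?

On seeing the structures, the forecaster thought of a cycloaddition in which both new bonds are made through a single transition state. As drawn, C6 carries the chlorine, N1 carries the formal positive charge and O2 the formal negative charge. In the other molecule, C7 bears the ester group and C3 bears the trifluoromethyl group. The bond C6-C3 forms and the bond O2-C7 forms, so a ring closes, and the product is written as `COC(=O)c1onc(Cl)c1C(F)(F)F`.

The forecaster reasoned that the chlorine would pull electron density out of its molecule, and that the ester and trifluoromethyl groups would do the same to the alkyne. To the forecaster, two partners that are both short of electrons should make a poor pairing, so it expected a barrier that would not be very low. The forecaster argued on the other side that additions of this kind should be easy in themselves, since the small three-atom unit would meet nothing in its way and the ring made would be a stable one. The barrier it guessed was a balance of these two thoughts.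

For the geometry, the forecaster assumed that the carbon-carbon contact would be the more developed of the two, and that the oxygen end would trail it. It therefore expected C6-C3 to be the shorter distance and O2-C7 to be clearly the longer one. The forecaster reasoned further that a reaction releasing so much heat should reach its transition state early, with both new bonds still long.

Now to the calculation. To fix the names, partner A is `[O-:2][N+:1]#[C:6]Cl`, which bears N1, O2 and C6, and partner B is `COC(=O)[C:7]#[C:3]C(F)(F)F`, which bears C3 and C7. The reacting atoms form a ring of five atoms at the saddle point, and the path runs in one stage. The saddle point is marked by a single imaginary frequency of 329i cm-1.

The carbon-carbon contact comes next. The optimised structure has a C6-C3 distance of 2.28 Å at the transition state, against a C6-C3 distance of 1.43 Å at the product end of the path. On this distance, the blind forecast of 2.20 Å for C6-C3 at the transition state was 0.08 Å too short, which counts as a hit.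

The oxygen end is treated in the same manner. Here the saddle point shows an O2-C7 distance of 2.37 Å, and the finished ring has an O2-C7 distance of 1.34 Å at the product end of the path. The blind forecast of 2.55 Å for O2-C7 at the transition state was 0.18 Å too long.

How the electrons are shared at this geometry needs a convention: bond orders are Wiberg bond orders in the IAO basis and charges are IAO charges, at B3LYP-D3(BJ)/def2-SVP. With it, the bond order of O2-C7 at the transition state, 0.16, is smaller than that of C6-C3, 0.23. Within the old frameworks the calculation finds a bond order of 2.07 for C6-N1 at the transition state, a bond order of 1.46 for N1-O2 and a bond order of 2.53 for C3-C7. The motion along the reaction coordinate can be split between the two contacts: of the stretching of the two forming bonds in the imaginary mode, C6-C3 makes up 69%. The measure of how evenly the bonds change is a synchronicity of 0.86 at the transition state.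

What passes between the two molecules? In the frontier orbitals, the gap from the HOMO of partner B to the LUMO of partner A at B3LYP-D3(BJ)/def2-SVP, 7.9 eV, is larger than the gap from the HOMO of partner A to the LUMO of partner B at B3LYP-D3(BJ)/def2-SVP, 5.1 eV. In terms of charge, partner A has given up 0.07 e of charge at the transition state.

How far has the bonding come? Bond by bond, C6-C3 has covered 18% of the way to its product bond order at the transition state, and O2-C7 has covered 14% of the way to its product bond order. As an overall figure, the two forming bonds have made 16% of their change in bond order on average. Regarding the place of the saddle point on the path, the blind forecast that the transition state would be early holds: the saddle point is early.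

The energies remain, and they too need a convention: barriers are counted from the separated molecules; unless something else is named they are given in enthalpy, in the gas phase, at ωB97M-V/def2-TZVP//B3LYP-D3(BJ)/def2-SVP. For the whole reaction the computed result is a reaction energy of -94.8 kcal/mol in enthalpy between the separate, relaxed molecules of the two sides at ωB97M-V/def2-TZVP//B3LYP-D3(BJ)/def2-SVP in the gas phase. What do surroundings do to the barrier? Going from the gas phase to the SMD (solvation model based on density) continuum model of acetonitrile at B3LYP-D3(BJ)/def2-SVP, in electronic energy, raises the barrier, counted from the separated molecules, by 1.2 kcal/mol. Among the other functionals, one result is a barrier in enthalpy above the separated molecules at PBE0-D3(BJ)/def2-TZVP//B3LYP-D3(BJ)/def2-SVP in the gas phase that comes to 5.5 kcal/mol. The value that answers the question is a barrier in enthalpy above the separated molecules at ωB97M-V/def2-TZVP//B3LYP-D3(BJ)/def2-SVP in the gas phase that comes to 6.9 kcal/mol. Set against this number, the blind forecast of 13.0 kcal/mol for the barrier in enthalpy above the separated molecules at ωB97M-V/def2-TZVP//B3LYP-D3(BJ)/def2-SVP in the gas phase was 6.1 kcal/mol too high.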